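The forecaster thought first of a shift of an oxygen along a carbon chain. I start at the same place and read the structures myself. The reactant is `C=[C:6]=[CH:5][C:2](=[O:1])[O:8]O`. The product is `C=[C:6]([O:8]O)[CH:5]=[C:2]=[O:1]`. O8 sits on the acyl carbon C2 and carries the hydroxyl end of the peroxy group. C6 is the middle carbon of the allene. C5 links C2 and C6. In the product O8 stands on C6. C2-O8 breaks. O8-C6 forms. C5-C6 drops to a single bond. C2-C5 rises to a double bond. C2 ends up doubly bonded on both sides, to C5 and to O1. I commit to that bookkeeping and move on.

Now the reasoning from the structures alone. The forecaster pictured C2, C5, C6 and O8 closing a small cyclic arrangement at the top of the path. It reasoned that O8 would attack C6 with a lone pair while its old bond to C2 is given up. The forecaster argued that this way of bonding would spare the shift the full penalty of a four-electron cyclic shift. It thought that the small ring would still be costly, and that both partial bonds should be stretched a good deal. The forecaster judged the peroxy oxygen to be a weak attacker on C6. It reasoned that the cumulated product would give no strong pull. The barrier was therefore expected to be high but still within thermal reach. The forecaster expected the two partial bonds to be comparable in length, with the new one expected to be somewhat the longer. Its guess for the place of the transition state along the path was central.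

I turn to the calculation, geometry before energy. The reacting atoms form a ring of four atoms at the saddle point. I take the new bond and ask how long it is there. The optimised structure has O8-C6 at 1.82 Å at the transition state. The forecast of 1.98 Å for O8-C6 came out 0.16 Å too long. I note where this bond is heading: O8-C6 at 1.38 Å at the product end of the path.

Then the old bond. It starts with C2-O8 at 1.35 Å at the reactant end of the path. At the top of the path I find C2-O8 at 1.62 Å at the transition state. On this length, the forecast of 1.90 Å for C2-O8 came out 0.28 Å too long.

What moves at the saddle point? The structure carries a single imaginary frequency of 528i cm-1. Within that mode, O8-C6 makes up 79% of the stretching of the two forming and breaking bonds in the imaginary mode.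

How far have the bonds come? I need a convention for that: the bond orders are of Wiberg's kind, in the IAO basis and the charges are IAO charges, at B3LYP-D3(BJ)/def2-SVP. With it, O8-C6 has covered 45% of the way to its product bond order at the transition state, and C2-O8 has covered 43% of the way to its product bond order. For the pair, the two forming and breaking bonds have made 44% of their change in bond order on average. As to where the saddle point lies, the blind forecast that the transition state would be central holds: the saddle point is central.

One more look at the path as a whole: the path runs in two stages through a single transition state, with no minimum between them.

Only the energies remain. The convention comes before them: what follows is electronic energy at M06-2X/def2-TZVP on geometries from B3LYP-D3(BJ)/def2-SVP in the gas phase wherever nothing else is named, with each barrier counted from the minimum at the reactant end of the path. The two ends of the path are linked by a reaction energy in electronic energy between the minima at the two ends of the path at M06-2X/def2-TZVP//B3LYP-D3(BJ)/def2-SVP in the gas phase that comes to 7.0 kcal/mol. The climb itself comes out as a barrier of 48.5 kcal/mol in electronic energy above the minimum at the reactant end of the path at M06-2X/def2-TZVP//B3LYP-D3(BJ)/def2-SVP in the gas phase. Set against that number, the blind forecast of 38.0 kcal/mol for the barrier in electronic energy above the minimum at the reactant end of the path at M06-2X/def2-TZVP//B3LYP-D3(BJ)/def2-SVP in the gas phase came out 10.5 kcal/mol too low.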